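`[H]/N=[C:4](\N)[N:5](N)[N:6]=[C:9]=O>>[H]/N=[C:4](\N)[C:9](=O)/[N:6]=[N:5]/N` Of the amidine carbon, the two nitrogens of the hydrazine unit and the isocyanate carbon, whose charge changes most toward the negative on the way to the transition state?

As drawn, the reactant `[H]/N=[C:4](\N)[N:5](N)[N:6]=[C:9]=O` holds an amidine group and an amino group on one nitrogen, whose other neighbour is the nitrogen of an isocyanate group. In the product `[H]/N=[C:4](\N)[C:9](=O)/[N:6]=[N:5]/N` the amidine carbon sits on a carbonyl carbon. N5-C4 breaks and C4-C9 forms; the reacting atoms make a ring of four atoms at the transition state.

Reactant end of the path, transition state, product end: in that order, the labelled atoms' IAO charges, at B3LYP-D3(BJ)/def2-SVP, in e: C4 0.32, 0.17, 0.21; N5 -0.01, 0.04, 0.03; N6 -0.22, -0.34, -0.26; C9 0.47, 0.44, 0.43. C4 is the amidine carbon, bonded to an imine nitrogen and an amino nitrogen on both sides of the arrow, and the largest shift toward negative charge among the labelled atoms on the way to the transition state is C4's: 0.15 e.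

Bond by bond, the Wiberg order (IAO basis, at B3LYP-D3(BJ)/def2-SVP) at the reactant end of the path, the transition state, the product end: C4-C9 0.01, 0.38, 0.92; N5-C4 1.04, 0.40, 0.01; N5-N6 1.00, 1.05, 1.64; N6-C9 1.93, 1.53, 1.10. N5-C4 ties the amidine carbon to the amino-bearing nitrogen, C4-C9 ties it to the carbon of the former isocyanate group, and among the bonds that form or break the one furthest along at the transition state is N5-C4, which breaks, at 62% of its change in bond order; the one least far along is C4-C9, which forms, at 41%. Over the bonds that form or break (C4-C9 and N5-C4), and not over those that only change their order, the synchronicity at the transition state comes to 0.79; at 1 all of them would have gone through the same share of their change in bond order. The Wiberg orders of an atom's own changing bonds, summed at the reactant end of the path, then at the transition state, then at the product end: C4 (C4-C9 and N5-C4): 1.05, 0.78, 0.93, with its lowest value at the transition state.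

For this migration of the amidine group from nitrogen to the isocyanate carbon the calculation finds a barrier of 63.0 kcal/mol in electronic energy above the minimum at the reactant end of the path at ωB97M-V/def2-TZVP//B3LYP-D3(BJ)/def2-SVP in the gas phase.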